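Which bonds have to be made and which have to give way in `[CH:4]#[N+:6][O-:8].CC(C)OC(=O)[CH:5]=[CH2:2]>>CC(C)OC(=O)[C@H:5]1[O:8][N:6]=[CH:4][CH2:2]1`, and what sits at each atom that takes part?

As drawn, from left to right, this step is a 1,3-dipolar cycloaddition of a nitrile oxide to an alkene.

The two bonds to make are C4-C2 and O8-C5. No drawn bond is lost outright. What gives way is multiple-bond character: C4-N6 is a triple bond on the left and a double bond on the right, and C2-C5 drops to a single bond.

On the left stand two molecules. The nitrile oxide is a chain of three heavy atoms: C4 carries one hydrogen and its triple bond to N6, N6 bears a positive formal charge, and O8 bears a negative one. The alkene partner is the isopropyl ester of acrylic acid: C2 is its methylene end with two hydrogens, and C5 carries one hydrogen and the ester group, whose carbonyl carbon is bonded directly to C5.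

On the right stands one molecule, a five-membered ring running O8, N6, C4, C2, C5 and back to O8. N6 and O8 have no formal charge in it. C5 bears the ester group beside O8 and is a stereocentre, drawn as one configuration.

A reaction energy is the difference between the separate, relaxed molecules of the two sides; the two levels differ in how the energy is computed, not in the structures: the geometries are those of B3LYP-D3(BJ)/def2-SVP; the energies are electronic, in the gas phase. This step's reaction energy reads -43.7 kcal/mol at M06-2X/def2-TZVP and -46.6 kcal/mol at ωB97M-V/def2-TZVP, a shift of -2.9 kcal/mol. In this class, with 1,539 steps counted, the shift has its median at -4.3 kcal/mol; -5.1 kcal/mol to -3.3 kcal/mol holds eight of ten; among those counted, this step lies over that span. On a further step of the class, its reaction energy at M06-2X/def2-TZVP less 4.3 kcal/mol stands for the one at ωB97M-V/def2-TZVP, usually to within 1.0 kcal/mol, as far as that span reaches from the median; such a margin covers the move from one level to the other and says nothing of the error left at the second. This step by the rule: -43.7 kcal/mol less 4.3 kcal/mol comes to -48.0 kcal/mol; at ωB97M-V/def2-TZVP the calculation gives -46.6 kcal/mol, a gap of 1.4 kcal/mol, outside the margin.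

How often such an estimate holds was counted on some computed cases of the class; for further cases it may hold less often.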